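Look at `CO[C:6]1=[CH:4]C[CH:7]=[CH:8]1.FC(F)(F)[CH:3]=[O:9]>>CO[C:6]1=[CH:8][C@H:7]2C[C@@H:4]1[O:9][C@@H:3]2C(F)(F)F` and ask which bonds have to be made and broken: C7-C3 and C4-O9 are the new bonds. The step drawn here, read from left to right, is a hetero-Diels-Alder reaction of a diene with a heterodienophile. What is the diene? It is `CO[C:6]1=[CH:4]C[CH:7]=[CH:8]1`, a five-membered carbon ring in which C6 carries a methoxy group, C4 and C7 carry one hydrogen each, and a methylene carbon links C4 to C7. And the heterodienophile? It is `[O:9]=[CH:3]C(F)(F)F`, trifluoroacetaldehyde, whose C3 carries a trifluoromethyl group and one hydrogen and is double-bonded to O9. What is gone on the product side? C3-O9 drops to a single bond, C6-C4 drops to a single bond, C7-C8 drops to a single bond, and C8-C6 rises to a double bond. What do you have in `CO[C:6]1=[CH:8][C@H:7]2C[C@@H:4]1[O:9][C@@H:3]2C(F)(F)F`? You have a bicycle with C4 and C7 as its bridgeheads. Three bridges join them: the methylene carbon, the pair C6 and C8, and the pair O9 and C3. O9 is a ring atom between C4 and C3, and the methoxy group stands on C6 in the bridge that holds the double bond.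

By reaction energy is meant the difference between the separate, relaxed molecules of the two sides; the geometries come from B3LYP-D3(BJ)/def2-SVP and stay the same at both levels; all energies are electronic energies in the gas phase. This step's reaction energy is -13.8 kcal/mol at B3LYP/def2-SVP and -20.2 kcal/mol at B3LYP-D3(BJ)/def2-SVP; the shift is -6.4 kcal/mol. Within the class, over 648 counted steps, the shift has its median at -6.7 kcal/mol; -8.3 kcal/mol to -5.1 kcal/mol holds eight of ten; among those counted, this step lies inside that span. For a further step of this class, the class's rule gives that step's reaction energy at B3LYP-D3(BJ)/def2-SVP as the one at B3LYP/def2-SVP less 6.7 kcal/mol, usually to within 1.6 kcal/mol, as far as that span reaches from the median; what the margin covers is the shift's spread among the counted steps, not the error of either level. For this step the rule yields -13.8 kcal/mol less 6.7 kcal/mol, that is -20.5 kcal/mol; the value computed at B3LYP-D3(BJ)/def2-SVP is -20.2 kcal/mol; the two values lie 0.3 kcal/mol apart, inside the margin.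

How often such an estimate holds was counted on some computed cases of the class; for further cases it may hold less often.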